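Start with what the drawings show. In `C/[N+:6]([CH2-:3])=[CH:9]\C#N` the nitrogen N6 carries a methyl group and a formal positive charge. On one side of it sits C3, a bare methylene end with the formal negative charge. On the other side sits C9, drawn with a double bond to N6 and bearing one hydrogen and the cyano group. The second molecule, `C1CC1[CH:8]=[CH2:4]`, is a terminal alkene: C4 is the unsubstituted methylene end, and C8 carries the cyclopropyl ring.

The product is `C[N:6]1[CH2:3][C@H:8](C2CC2)[CH2:4][C@H:9]1C#N`. Its new ring has five members: one nitrogen and four carbons. To get there, C9-C4 forms and C3-C8 forms. The cyano-bearing carbon is thus joined to the free end of the alkene, and the methylene end of the first molecule is joined to the carbon that holds the cyclopropyl group. C4-C8 drops to a single bond, and so does N6-C9. The cyclopropyl ring, the cyano group and the methyl group on nitrogen are drawn the same on both sides of the arrow. The transition state located for this pairing is the exo one.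

Three things are open. Where on the path does the transition state lie? How do the two new carbon-carbon bonds stand relative to each other there? And how high is the climb?

Two conventions before any number: the charges are IAO charges and the bond orders are of Wiberg's kind, in the IAO basis. Also, unless something else is named, an energy here is an electronic energy at B3LYP-D3(BJ)/def2-SVP in the gas phase, and a barrier is counted from the complex of the two partners.

The place to begin looking is the pair of gaps between the two molecules, on the reactant side of the path. In the calculation, at 25% of the stretch of the path in which the bonds change the electronic energy at B3LYP-D3(BJ)/def2-SVP in the gas phase is 4.6 kcal/mol above the complex of the two partners, with C9-C4 at 2.54 Å (bond order 0.17), C3-C8 at 2.49 Å (0.18).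

Next comes the question of the top. The computed path shows that the transition state comes at 37% of the stretch of the path in which the bonds change. Judged by how far the bond changes have come, the transition state is early. For the two new bonds, at the transition state, C3-C8 and C9-C4 are about equally far along. As for the whole course, along the path the bonds change in one stage.

The height of that top is what decides whether the reaction is worth attempting. The path's own summit is a 5.5 kcal/mol barrier in electronic energy above the complex of the two partners at B3LYP-D3(BJ)/def2-SVP in the gas phase. A second energy evaluation on the same geometries returns a 7.1 kcal/mol barrier in electronic energy above the complex of the two partners at ωB97M-V/def2-TZVP//B3LYP-D3(BJ)/def2-SVP in the gas phase.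

Past the top, the thing to watch is again the two contacts that close the ring, now on the product side, along with the energy that goes with them. There, at 77% of the stretch of the path in which the bonds change the electronic energy at B3LYP-D3(BJ)/def2-SVP in the gas phase is 14.1 kcal/mol below the complex of the two partners, with C9-C4 at 2.00 Å (bond order 0.73), C3-C8 at 1.86 Å (0.80).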